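The bonds that have to be made in `Fc1ccc([C:7]#[N+:3][CH2-:1])cc1.CC(=O)[C:9]#[CH:8]>>CC(=O)[C:9]1=[CH:8][C:7](c2ccc(F)cc2)=[N:3][CH2:1]1` are C7-C8 and C1-C9. As drawn, from left to right, this step is a 1,3-dipolar cycloaddition of a nitrile ylide to an alkyne.

The nitrile ylide `[CH2-:1][N+:3]#[C:7]c1ccc(F)cc1` is a chain of three heavy atoms, C7, N3 and C1. C7 is joined to N3 by a triple bond and carries a para-fluorophenyl ring. N3 bears the formal positive charge. C1 is a methylene end with two hydrogens and bears the formal negative charge. The alkyne `[CH:8]#[C:9]C(C)=O` is a ketone with a terminal triple bond, C8-C9: C8 carries one hydrogen, and C9 carries the acetyl group.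

The product `CC(=O)[C:9]1=[CH:8][C:7](c2ccc(F)cc2)=[N:3][CH2:1]1` is a single neutral molecule with a five-membered ring of C1, N3, C7, C8 and C9. The new bond C7-C8 joins the carbon that bears the aryl ring to the carbon that bears the hydrogen. The new bond C1-C9 joins the methylene carbon to the carbon that bears the acetyl group. Nothing is drawn as a bond gone altogether: the triple bond of the ylide stands in the ring as a double bond between C7 and N3, and C8-C9, triple in the alkyne, stands there as a double bond. C1 now has four single bonds, to N3, to C9 and to its two hydrogens. The product side carries formal charges on none of its atoms.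

The energies are electronic, in the gas phase; only the level of the energy changes: the geometries are those of B3LYP-D3(BJ)/def2-SVP; by reaction energy is meant the difference between the separate, relaxed molecules of the two sides. At B3LYP-D3(BJ)/def2-SVP this step's reaction energy is -98.6 kcal/mol; at ωB97M-V/def2-TZVP it is -100.8 kcal/mol; that is a shift of -2.2 kcal/mol. Within the class, over 296 counted steps, the same change of level shifts the reaction energy by -2.9 kcal/mol in the median, by -4.5 kcal/mol to -2.2 kcal/mol in eight of ten; this step is among those counted and lies at the upper end of that span. On a further step of the class, the estimate of the reaction energy at ωB97M-V/def2-TZVP is the value at B3LYP-D3(BJ)/def2-SVP less 2.9 kcal/mol, with a margin of 1.6 kcal/mol, as far as that span reaches from the median; what the margin covers is the shift's spread among the counted steps, not the error of either level. Worked on this step, -98.6 kcal/mol less 2.9 kcal/mol makes -101.5 kcal/mol; the value computed at ωB97M-V/def2-TZVP is -100.8 kcal/mol, a gap of 0.7 kcal/mol, inside the margin.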